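`N#CC[N:4]=[N+:2]=[N-:6].CC/[CH:3]=[CH:1]/C=O`

Student: When the azide meets the enal, what happens between the first contact of the reacting atoms and the finished ring, and how high is the climb?

Tutor: Start with the ring of five atoms in which the bonds change: N4, N2 and N6 from the azide, C3 and C1 from the alkene. The azide is `N#CC[N:4]=[N+:2]=[N-:6]`. N4 carries the cyanomethyl group, N2 is the middle nitrogen with the formal positive charge, and N6 is the terminal nitrogen with the formal negative charge. The other molecule is `CC/[CH:3]=[CH:1]/C=O`. C3 bears the ethyl group and C1 bears the aldehyde group. The product is `CC[C@@H:3]1[N:4](CC#N)[N:2]=[N:6][C@H:1]1C=O`, a ring of five members as drawn.

Now read off the changes. N4-C3 forms and N6-C1 forms; these are the two new bonds. Within the azide, N4-N2 drops to a single bond. In the alkene, C3-C1 drops to a single bond. The calculation describes the aldehyde's carbonyl group at the saddle point as s-cis to the reacting C3-C1 double bond.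

That leaves several things open. Where do the atoms stand near the start of the stretch in which the bonds change? Where on that stretch does the transition state lie? How high is the barrier? And where does each new bond reach its midpoint?

Two conventions come in ahead of the numbers. Throughout, by bond order is meant the Wiberg bond order in the IAO basis, by charge the IAO charge. Also, energies are given in electronic energy at B3LYP-D3(BJ)/def2-SVP in the gas phase, unless something else is named, and a barrier is counted from the complex of the two partners.

Look at the two pairs of atoms that are to be joined, close to the reactant end of the stretch. The calculation finds that at 2% of the stretch of the path in which the bonds change the electronic energy at B3LYP-D3(BJ)/def2-SVP in the gas phase is 7.3 kcal/mol above the complex of the two partners, with N4-C3 at 2.50 Å (bond order 0.07), N6-C1 at 2.73 Å (0.04).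

Next, look for the top of the profile. On this path the transition state comes at 44% of the stretch of the path in which the bonds change. There the structure is as follows: at 44% of the stretch of the path in which the bonds change the electronic energy at B3LYP-D3(BJ)/def2-SVP in the gas phase is 15.4 kcal/mol above the complex of the two partners, with N4-C3 at 2.09 Å (bond order 0.35), N6-C1 at 2.25 Å (0.30). As for its character, judged by how far the bond changes have come, the transition state is early.

The height of that top is a 15.4 kcal/mol barrier in electronic energy above the complex of the two partners at B3LYP-D3(BJ)/def2-SVP in the gas phase. On the same geometries, the second method yields a 20.1 kcal/mol barrier in electronic energy above the complex of the two partners at ωB97M-V/def2-TZVP//B3LYP-D3(BJ)/def2-SVP in the gas phase.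

Beyond the top, ask of each new bond where its midpoint falls. For the bond at the ethyl-bearing carbon, N4-C3 is half changed at 54% of the stretch of the path in which the bonds change. For the bond at the aldehyde-bearing carbon, N6-C1 is half changed at 59% of that stretch.

Is there any resting place between the two ends? In the computed profile the path runs in one stage.

Finally, look again at the same two pairs of atoms on the product side of the top, where the ring is closing. In the optimised path at 74% of the stretch of the path in which the bonds change the electronic energy at B3LYP-D3(BJ)/def2-SVP in the gas phase is 3.8 kcal/mol above the complex of the two partners, with N4-C3 at 1.74 Å (bond order 0.75), N6-C1 at 1.92 Å (0.67).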